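`FC(F)(F)[C:7]1=[C:2](C(F)(F)F)[C@:1]2(C3OCCO3)O[C@H:8]1[CH:5]=[CH:3]2`

C1-C2 and C8-C7 are the bonds to look for in this drawing: `FC(F)(F)[C:7]1=[C:2](C(F)(F)F)[C@:1]2(C3OCCO3)O[C@H:8]1[CH:5]=[CH:3]2>>FC(F)(F)[C:7]#[C:2]C(F)(F)F.C1COC([c:1]2o[cH:8][cH:5][cH:3]2)O1`. The step drawn here, read from left to right, is a retro-Diels-Alder loss of an alkyne from a 7-oxanorbornadiene to a furan. Both of these bonds break, and no link forms between atoms that were apart in the reactant. The reactant is a six-membered carbon ring bridged across by one oxygen atom. Its carbons run C1, C2, C7, C8, C5, C3 around the ring, and C1 and C8 are the two bridgehead carbons that hold the oxygen. The ring has two carbon-carbon double bonds, C7-C2 and C3-C5. A trifluoromethyl group stands on each of C2 and C7. C1 bears a dioxolane ring, attached through the acetal carbon between that ring's two oxygens, while C8 bears a hydrogen. C1 and C8 are drawn as stereocentres in the reactant, and in the furan neither of them is one. Once C1-C2 and C8-C7 are gone, C2 and C7 leave as a separate molecule, the alkyne with a trifluoromethyl group at each end, and C7-C2 rises to a triple bond. The other product is the furan, a five-membered ring of four carbons and the former bridging oxygen, with the dioxolane ring on C1. In that ring C1-C3 rises to a double bond, C5-C8 rises to a double bond, and C3-C5 drops to a single bond. All three molecules are neutral as drawn. Both reaction energies are differences between the separate, relaxed molecules of the two sides, product side less reactant side; throughout this class one molecule becomes two; everything here is at B3LYP-D3(BJ)/def2-SVP in the gas phase, the geometries and harmonic frequencies too; each species counts as an ideal gas at 1 atm, 298.15 K. A correction of -17.2 kcal/mol leads from this step's reaction energy of 26.0 kcal/mol in electronic energy to 8.8 kcal/mol in free energy. By itself the entropy term is -15.3 kcal/mol: each of the two products has translation and rotation of its own, where the one reactant had a single share; zero-point energy and thermal enthalpy make up the other -1.9 kcal/mol of the correction. Class aside, over 8,144 computed steps in which one molecule becomes two, none larger than 24 non-hydrogen atoms, the corrections have their median at -15.1 kcal/mol; -17.1 kcal/mol to -13.3 kcal/mol holds four in five; where no class is known, take 15.1 kcal/mol off the electronic reaction energy and keep a margin of 2.0 kcal/mol. That margin comes from the steps counted, most of which lose a small molecule, and does not hold for every class: many steps that split a molecule take off about 18 kcal/mol. In this class by itself 242 steps are counted: a median correction of -15.6 kcal/mol, with four in five from -17.3 kcal/mol to -14.8 kcal/mol; this step's own correction lies inside that range. The reaction energy in free energy of a further step of this class is estimated by its electronic reaction energy less 15.6 kcal/mol, the margin being 1.7 kcal/mol (how far that range reaches from its median); the margins told here describe the correction's spread, not the reaction energy's accuracy. Here the rule by the count of molecules yields 10.9 kcal/mol and the calculation 8.8 kcal/mol: a gap of 2.1 kcal/mol, outside that rule's margin of 2.0 kcal/mol. By the class's median, 26.0 kcal/mol less 15.6 kcal/mol, the estimate for this step is 10.4 kcal/mol: a gap of 1.6 kcal/mol to the computed 8.8 kcal/mol, inside the class's margin of 1.7 kcal/mol; here the class's rule comes nearer.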